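`COC(=O)C[N+:2](=[CH2:1])[O-:3].C[C:5](C(F)(F)F)=[CH2:9]`

C1-C5 and O3-C9 are the two bonds that have to be made in `COC(=O)C[N+:2](=[CH2:1])[O-:3].C[C:5](C(F)(F)F)=[CH2:9]>>COC(=O)C[N:2]1[CH2:1][C@:5](C)(C(F)(F)F)[CH2:9][O:3]1`. Nothing is drawn as broken outright. C1-N2 drops to a single bond, and C5-C9 drops to a single bond. C1 is the methylene end on N2, and O3 is the oxygen on that same nitrogen. C5 carries the methyl and trifluoromethyl groups, and C9 is the methylene end of the alkene. In the product, N2, C1, C5, C9 and O3 close a five-membered ring. The step drawn here, read from left to right, is a 1,3-dipolar cycloaddition of a nitrone to an alkene.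

A barrier for this step is a barrier at some level, and a careful reader asks which one. The saddle point and the minima on both sides were optimised at B3LYP-D3(BJ)/def2-SVP, and every other level here is a single point on those structures. At the saddle point the reacting atoms form a ring of five atoms, in the endo arrangement. Endo and exo go by the alkene's methyl group here, and not by its trifluoromethyl group. How high is the barrier at the geometry's own level, what is the energy of the whole step, and how far do these numbers differ from level to level?

Energies are given in electronic energy at B3LYP-D3(BJ)/def2-SVP in the gas phase and a barrier is counted from the separated molecules, unless something else is named. The calculation places the saddle point at a barrier of 5.7 kcal/mol at B3LYP-D3(BJ)/def2-SVP in the gas phase, in electronic energy, above the separated molecules. For the whole step it finds a -34.4 kcal/mol reaction energy at B3LYP-D3(BJ)/def2-SVP in the gas phase, in electronic energy, between the separate, relaxed molecules of the two sides.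

Can one level speak for this saddle point? That has to be tested, and M06-2X/6-31G(d) comes next. The computed saddle point stands at a barrier of 6.4 kcal/mol at M06-2X/6-31G(d)//B3LYP-D3(BJ)/def2-SVP in the gas phase, in electronic energy, above the separated molecules. The whole step comes to a -44.9 kcal/mol reaction energy at M06-2X/6-31G(d)//B3LYP-D3(BJ)/def2-SVP in the gas phase, in electronic energy, between the separate, relaxed molecules of the two sides. From B3LYP-D3(BJ)/def2-SVP to M06-2X/6-31G(d)//B3LYP-D3(BJ)/def2-SVP the barrier, counted from the separated molecules, moves by 0.7 kcal/mol: the two values count as about the same; both barriers are in electronic energy in the gas phase.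

What happens when the functional stays and the basis set changes? With M06-2X/6-311+G(d,p), the calculation arrives at a barrier of 10.1 kcal/mol at M06-2X/6-311+G(d,p)//B3LYP-D3(BJ)/def2-SVP in the gas phase, in electronic energy, above the separated molecules. For the two sides there is a -38.6 kcal/mol reaction energy at M06-2X/6-311+G(d,p)//B3LYP-D3(BJ)/def2-SVP in the gas phase, in electronic energy, between the separate, relaxed molecules of the two sides. From B3LYP-D3(BJ)/def2-SVP to M06-2X/6-311+G(d,p)//B3LYP-D3(BJ)/def2-SVP the barrier, counted from the separated molecules, rises by 4.4 kcal/mol; both barriers are in electronic energy in the gas phase.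

A second functional remains to be checked, again with two basis sets. What does ωB97X-D/def2-SVP report? Its computed saddle point lies at a barrier of 7.9 kcal/mol at ωB97X-D/def2-SVP//B3LYP-D3(BJ)/def2-SVP in the gas phase, in electronic energy, above the separated molecules. The whole step stands at a -41.1 kcal/mol reaction energy at ωB97X-D/def2-SVP//B3LYP-D3(BJ)/def2-SVP in the gas phase, in electronic energy, between the separate, relaxed molecules of the two sides. From B3LYP-D3(BJ)/def2-SVP to ωB97X-D/def2-SVP//B3LYP-D3(BJ)/def2-SVP the barrier, counted from the separated molecules, rises by 2.2 kcal/mol; both barriers are in electronic energy in the gas phase.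

One question is still open: what number belongs to ωB97X-D/def2-TZVP? In the calculation the saddle point has a barrier of 13.7 kcal/mol at ωB97X-D/def2-TZVP//B3LYP-D3(BJ)/def2-SVP in the gas phase, in electronic energy, above the separated molecules. The whole step comes out with a -32.9 kcal/mol reaction energy at ωB97X-D/def2-TZVP//B3LYP-D3(BJ)/def2-SVP in the gas phase, in electronic energy, between the separate, relaxed molecules of the two sides. From B3LYP-D3(BJ)/def2-SVP to ωB97X-D/def2-TZVP//B3LYP-D3(BJ)/def2-SVP the barrier, counted from the separated molecules, rises by 8.0 kcal/mol; both barriers are in electronic energy in the gas phase.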